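Read the drawing of `C=[CH:4][NH:2][C:5](=O)[NH:1]O>>C=[CH:4][NH:1]O.O=[C:5]=[NH:2]` from its reacting atoms: C4 is the inner carbon of a vinyl group, carrying a methylene end and one hydrogen, and it sits on N2; N2 carries one hydrogen and links C4 to the carbonyl carbon C5; C5 holds its oxygen by a double bond and is also bound to N1; N1 carries one hydrogen and a hydroxyl group. Sorted by what happens to the bonds, this step stands with steps that start from one molecule, from a public data set, recomputed alike, in which likewise a carbon-nitrogen bond forms, two carbon-nitrogen bonds break and a carbon-nitrogen single bond becomes a double bond. Of a structure only the changing bonds, and which of them have an atom in common, decide on membership; 10 non-hydrogen atoms is the largest member's size. The starting material `C=[CH:4][NH:2][C:5](=O)[NH:1]O` is a urea with a vinyl group on one nitrogen and a hydroxyl group on the other, and the step splits it into two molecules. The vinyl group changes nitrogen: N1-C4 forms, joining the vinyl carbon to the nitrogen that bears the hydroxyl group, and N2-C4 breaks. N1-C5 breaks as well, which cuts N1 away from the carbonyl carbon, and N2-C5 rises to a double bond. At the saddle point the reacting atoms N1, C4, N2 and C5 form a ring of four atoms. The product `C=[CH:4][NH:1]O` is a hydroxylamine whose nitrogen N1 now bears the vinyl group in place of the carbonyl carbon, and `[NH:2]=[C:5]=O` is isocyanic acid, in which C5 now bears two double bonds, one to N2 and one to oxygen. The geometries come from B3LYP-D3(BJ)/def2-SVP; the barriers, electronic energies in the gas phase, count from the minimum at the reactant end of the path. The barrier of this step: 71.1 kcal/mol at M06-2X/def2-TZVP; 69.6 kcal/mol at ωB97M-V/def2-TZVP; the move, -1.5 kcal/mol. Its class, 162 steps computed alike, has a median of -1.2 kcal/mol for that change, with eight of ten from -1.9 kcal/mol to -0.5 kcal/mol: this step lies inside that span. For a next step of this class computed alike: add the class's median to the barrier at M06-2X/def2-TZVP and allow for 0.7 kcal/mol: in eight of ten or more of these steps the sum lay that near the barrier at ωB97M-V/def2-TZVP. Left as it stands, this step's 71.1 kcal/mol at M06-2X/def2-TZVP lies 1.5 kcal/mol from its barrier at ωB97M-V/def2-TZVP; adding the median gives 69.9 kcal/mol and leaves 0.3 kcal/mol: within the allowance. The 162 steps counted include this step.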